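`FC(F)(F)[C:8]([CH:2]=[CH2:5])=[CH2:3].N#C[C:6]#[C:7]C#N`

One position varies here: the group on C8 of the diene. Seven groups are tried there: trifluoromethyl, methyl, chloro, fluoro, cyano, trimethylsilyl and tert-butyl. I keep tert-butyl back as a test.

I start with what every member shares. I write the trifluoromethyl case out in full: `FC(F)(F)[C:8]([CH:2]=[CH2:5])=[CH2:3].N#C[C:6]#[C:7]C#N>>N#C[C:6]1=[C:7](C#N)[CH2:3][C:8](C(F)(F)F)=[CH:2][CH2:5]1`. The diene chain runs C5, C2, C8, C3. The other molecule is `N#C[C:6]#[C:7]C#N`, an alkyne with a cyano group on each of C6 and C7, and it is the same throughout. C5-C6 forms. C3-C7 forms. C2-C8 rises to a double bond. C5-C2 drops to a single bond, and C8-C3 drops to a single bond as well. The triple bond between the alkyne carbons is drawn as a double bond in the product. At the transition state the reacting atoms form a ring of six atoms. The product is a ring of six carbons with two double bonds.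

Now the place of the group. C8 is an inner carbon of the diene. It is bonded to C3, one of the two methylene ends that take up a new bond. C5, the other end, lies two bonds further along the chain. The group is therefore next to one new bond and remote from the other. I can sort the groups by the atom that is attached to C8. Carbon is attached in `C=CC(=C)C(F)(F)F`, `C=CC(=C)C`, `C=CC(=C)C#N` and `C=CC(=C)C(C)(C)C`. A halogen is attached in `C=CC(=C)Cl` and `C=CC(=C)F`. Silicon is attached in `C=CC(=C)[Si](C)(C)C`.

Do the two new bonds keep the same length at the saddle point when the group sits beside only one of them? In the optimised structure, C3-C7 at the transition state of the trifluoromethyl member, 2.29 Å, is shorter than C5-C6, 2.34 Å. I set the silicon case next to it, where C3-C7 at the transition state of the trimethylsilyl member, 2.29 Å, is shorter than C5-C6, 2.38 Å. How far along is each bond? For that I need a convention: the charges are IAO charges and the bond orders are of Wiberg's kind, in the IAO basis, at B3LYP-D3(BJ)/def2-SVP. By that measure, at the transition state of the trifluoromethyl member, C3-C7 and C5-C6 are about equally far along. Likewise, at the transition state of the trimethylsilyl member, C3-C7 and C5-C6 are about equally far along. And where on the path does the saddle point lie? Here the transition state is early in all seven members.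

Now energies, and their convention comes in front: barriers are counted from the separated molecules; unless something else is named they are given in electronic energy, in the gas phase, at ωB97M-V/def2-TZVP//B3LYP-D3(BJ)/def2-SVP. I want the reaction energy of each member, one after another. The calculation gives a reaction energy of -72.3 kcal/mol in electronic energy between the separate, relaxed molecules of the two sides at ωB97M-V/def2-TZVP//B3LYP-D3(BJ)/def2-SVP in the gas phase for the trifluoromethyl member. With an alkyl carbon on C8 I find a reaction energy of -72.2 kcal/mol in electronic energy between the separate, relaxed molecules of the two sides at ωB97M-V/def2-TZVP//B3LYP-D3(BJ)/def2-SVP in the gas phase for the methyl member. The two halogens come next. One has a reaction energy of -70.9 kcal/mol in electronic energy between the separate, relaxed molecules of the two sides at ωB97M-V/def2-TZVP//B3LYP-D3(BJ)/def2-SVP in the gas phase for the chloro member. Its neighbour has a reaction energy of -69.9 kcal/mol in electronic energy between the separate, relaxed molecules of the two sides at ωB97M-V/def2-TZVP//B3LYP-D3(BJ)/def2-SVP in the gas phase for the fluoro member. A third nitrile in the system brings a reaction energy of -69.7 kcal/mol in electronic energy between the separate, relaxed molecules of the two sides at ωB97M-V/def2-TZVP//B3LYP-D3(BJ)/def2-SVP in the gas phase for the cyano member. Silicon on C8 brings a reaction energy of -73.6 kcal/mol in electronic energy between the separate, relaxed molecules of the two sides at ωB97M-V/def2-TZVP//B3LYP-D3(BJ)/def2-SVP in the gas phase for the trimethylsilyl member. The member I held back has a reaction energy of -74.3 kcal/mol in electronic energy between the separate, relaxed molecules of the two sides at ωB97M-V/def2-TZVP//B3LYP-D3(BJ)/def2-SVP in the gas phase for the tert-butyl member.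

With all seven values in view I can ask for a line. Computed over the members, across the series the barrier in electronic energy above the separated molecules at ωB97M-V/def2-TZVP//B3LYP-D3(BJ)/def2-SVP in the gas phase goes up as the reaction energy in electronic energy between the separate, relaxed molecules of the two sides at ωB97M-V/def2-TZVP//B3LYP-D3(BJ)/def2-SVP in the gas phase goes up. In figures, a line through the 7 members gives the barrier in electronic energy above the separated molecules at ωB97M-V/def2-TZVP//B3LYP-D3(BJ)/def2-SVP in the gas phase a slope of 1.3 kcal/mol per kcal/mol against the reaction energy in electronic energy between the separate, relaxed molecules of the two sides at ωB97M-V/def2-TZVP//B3LYP-D3(BJ)/def2-SVP in the gas phase, with r squared 0.92 and a scatter of 0.6 kcal/mol. This is a statement on these seven members and on nothing beyond them.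

Now the test. I take the held-back member out and draw the line again. The outcome: a line against the reaction energy in electronic energy between the separate, relaxed molecules of the two sides at ωB97M-V/def2-TZVP//B3LYP-D3(BJ)/def2-SVP in the gas phase that was fitted without the tert-butyl member puts the barrier in electronic energy above the separated molecules at ωB97M-V/def2-TZVP//B3LYP-D3(BJ)/def2-SVP in the gas phase of that member at 13.1 kcal/mol, which came out 1.3 kcal/mol too high.

Only now do I look at the barriers themselves. The case I wrote out in full has a barrier of 16.3 kcal/mol in electronic energy above the separated molecules at ωB97M-V/def2-TZVP//B3LYP-D3(BJ)/def2-SVP in the gas phase for the trifluoromethyl member. Then I go through neighbours. From alkyl carbon to halogen, the barrier in electronic energy above the separated molecules at ωB97M-V/def2-TZVP//B3LYP-D3(BJ)/def2-SVP in the gas phase for the chloro member, 16.9 kcal/mol, is higher than that for the methyl member, 15.3 kcal/mol. Between the two halogens, the barrier in electronic energy above the separated molecules at ωB97M-V/def2-TZVP//B3LYP-D3(BJ)/def2-SVP in the gas phase for the chloro member, 16.9 kcal/mol, and that for the fluoro member, 17.4 kcal/mol, are about the same. Going on to the nitrile, the barrier in electronic energy above the separated molecules at ωB97M-V/def2-TZVP//B3LYP-D3(BJ)/def2-SVP in the gas phase for the fluoro member, 17.4 kcal/mol, is lower than that for the cyano member, 18.6 kcal/mol. Against silicon, the barrier in electronic energy above the separated molecules at ωB97M-V/def2-TZVP//B3LYP-D3(BJ)/def2-SVP in the gas phase for the trimethylsilyl member, 13.4 kcal/mol, is lower than that for the cyano member, 18.6 kcal/mol. For the test member, the barrier in electronic energy above the separated molecules at ωB97M-V/def2-TZVP//B3LYP-D3(BJ)/def2-SVP in the gas phase for the tert-butyl member, 11.7 kcal/mol, is lower than that for the trimethylsilyl member, 13.4 kcal/mol. The spread is a range of 6.9 kcal/mol between the lowest and the highest value of the barrier in electronic energy above the separated molecules at ωB97M-V/def2-TZVP//B3LYP-D3(BJ)/def2-SVP in the gas phase in the series.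

Does the charge on C3, the end beside the group, go along with the barrier?

Among the seven members, in six of the eleven pairs that differ in both, the lower barrier in electronic energy above the separated molecules at ωB97M-V/def2-TZVP//B3LYP-D3(BJ)/def2-SVP in the gas phase goes with the less negative charge on C3 at the transition state, in the other five with the more negative: the two do not go one way together; in seven further pairs the barrier differs though that charge does not.

Does the reaction energy go along with the barrier, counted pair by pair?

Among the seven members, in every pair that differs in both, the lower barrier in electronic energy above the separated molecules at ωB97M-V/def2-TZVP//B3LYP-D3(BJ)/def2-SVP in the gas phase goes with the lower reaction energy between the separate, relaxed molecules of the two sides; in two further pairs the barrier differs though the reaction energy does not.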